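`C[CH:7]=[N+:1]=[N-:8].CC(C)[C:3]#[CH:4]>>CC(C)[C:3]1=[CH:4][N:8]=[N:1][C@H:7]1C`

`C[CH:7]=[N+:1]=[N-:8].CCO[C:3]#[CH:4]>>CCO[C:3]1=[CH:4][N:8]=[N:1][C@@H:7]1C`

Read from left to right, both reactions drawn here are of one class: each is a 1,3-dipolar cycloaddition of a diazo compound to an alkyne.

The isopropyl member and the ethoxy member start from the same diazo compound, diazoethane, in which C7 carries a methyl group and one hydrogen, N1 is the central nitrogen and N8 the terminal one. In each member its partner is a terminal alkyne: C4 is the end carbon, with its hydrogen, and C3 is the inner carbon. Two bonds form, C7-C3 and N8-C4, and none breaks as drawn. C7-N1 drops to a single bond, and C3-C4 drops to a double bond. The one group that changes sits on C3, an atom that gains a bond: the isopropyl member has an isopropyl group there, joined through carbon, and the ethoxy member has an ethoxy group, joined through oxygen. Each product is a ring of five atoms, C3, C4, N8, N1 and C7, with a double bond between N1 and N8. C7 keeps its methyl group and its hydrogen.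

Which barrier is the lower is said only for gaps over 1.0 kcal/mol; each structure is the one optimised at B3LYP-D3(BJ)/def2-SVP, whatever the level of its energy; the two barriers have one kind of zero: the separated molecules; the barriers are told in electronic energy, in the gas phase. At M06-2X/def2-TZVP the calculation gives 17.9 kcal/mol for the isopropyl member and 14.0 kcal/mol for the ethoxy member: the two lie 3.9 kcal/mol apart, and the ethoxy member has the lower barrier. The barriers at ωB97M-V/def2-TZVP are 16.4 kcal/mol for the isopropyl member and 12.5 kcal/mol for the ethoxy member: the two lie 3.9 kcal/mol apart, and the ethoxy member has the lower barrier. The change from M06-2X/def2-TZVP to ωB97M-V/def2-TZVP moves the isopropyl member's barrier by -1.5 kcal/mol and the ethoxy member's by -1.5 kcal/mol; the gap, the ethoxy member's barrier less the isopropyl member's, stays at -3.9 kcal/mol: no move, to the tenth. Taking the counted pairs of the class together, 329 pairs of 315 reactions, the same change of level moves a barrier by 1.7 kcal/mol in the median and a pair's gap by 0.2 kcal/mol, sizes without sign; eight of ten gaps move by 0.5 kcal/mol or less; the order that is called at M06-2X/def2-TZVP, in 252 pairs, stands at ωB97M-V/def2-TZVP in 239, is turned round in none and is too close to call in 13; the count holds this pair too. With a further pair of the class in view, carry the gap over from M06-2X/def2-TZVP to ωB97M-V/def2-TZVP unchanged and allow 0.5 kcal/mol, which covers eight cases of ten; the barriers themselves move at least twice as far: 1.7 kcal/mol in the median against 0.2 kcal/mol; these numbers are on the change of level alone, not on how true either level is. This pair's gap moves by 0.0 kcal/mol, within the 0.5 kcal/mol that eight of ten keep; the ethoxy member has the lower barrier at M06-2X/def2-TZVP and at ωB97M-V/def2-TZVP alike: the order holds.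

How often such an estimate holds was counted on some computed cases of the class; for further cases it may hold less often.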